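On the left stands `COC/[N:6]=[CH:9]/[CH:7]=[CH:2]\[O:4][C:1](C)=O`: the imine nitrogen N6 carries a methoxymethyl group, and O4, at the other end of the chain N6, C9, C7, C2, O4, carries an acetyl group whose carbonyl carbon is C1. On the right stands `COC[N:6](/[CH:9]=[CH:7]\[CH:2]=[O:4])[C:1](C)=O`. As drawn, from left to right, this step is a 1,5-shift of an acyl group from oxygen to nitrogen.

The reactant is an imine at one end of the chain and an enol ester at the other. C1 bears a methyl group and a carbonyl oxygen, and its third partner on the left is O4. On the right, C1 is bound to N6, and the acetyl group makes N6 an amide nitrogen. That nitrogen has three carbon partners: the methylene carbon of the methoxymethyl group, C9 and C1. C2, bearing one hydrogen, is the carbon of an aldehyde group in the product, and C9 and C7 are the two carbons of an alkene that links the amide nitrogen to this aldehyde group. N6-C1 is the new bond, and O4-C1 is lost as C1 passes from O4 to N6. C9-C7 rises to a double bond, and so does C2-O4. N6-C9 drops to a single bond, and so does C7-C2.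

One set of geometries, optimised at B3LYP-D3(BJ)/def2-SVP, serves both levels; the energies are electronic, in the gas phase; a reaction energy is the difference between the reactant and the product, each at its lowest located minimum. At B3LYP-D3(BJ)/def2-SVP this step's reaction energy is -7.5 kcal/mol; at ωB97M-V/def2-TZVP it is -5.2 kcal/mol; that is a shift of +2.3 kcal/mol. Among the 156 steps counted for this class, the median shift is +2.6 kcal/mol and eight of ten fall between +0.7 kcal/mol and +3.4 kcal/mol; this step is among those counted and lies inside that span. As to a further step of the class, the estimate of the reaction energy at ωB97M-V/def2-TZVP is the value at B3LYP-D3(BJ)/def2-SVP plus 2.6 kcal/mol, with a margin of 1.9 kcal/mol, as far as that span reaches from the median; the margin tells how well the one level can stand in for the other in this class, not how accurate either is. Applied to this step, the rule turns -7.5 kcal/mol into -4.9 kcal/mol (plus 2.6 kcal/mol), where ωB97M-V/def2-TZVP gives -5.2 kcal/mol, 0.3 kcal/mol away, inside the margin.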